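`C/[N+:4]([CH2-:8])=[CH:5]\C#N.C[CH:9]=[CH2:7]`

What the two reactions share can be read off the dipole `[CH2-:8]/[N+:4](C)=[CH:5]/C#N`: N4 bears a methyl group, C5 bears a cyano group, and C8 is a methylene end with the formal negative charge. Its partner is an alkene with a terminal methylene, C7, and a substituted carbon, C9. In the methyl member that alkene is `[CH2:7]=[CH:9]C`, and in the cyanomethyl member it is `[CH2:7]=[CH:9]CC#N`. The one change is the group on C9, and in the second alkene a methylene separates the cyano group from C9. Two bonds form, C5-C9 and C8-C7, and C9-C7 and N4-C5 each drop to a single bond. The changed group stands directly on an atom of a new bond, and its neighbour C7 is an atom of the other. The products, `C[C@H]1CCN(C)[C@H]1C#N` and `CN1CC[C@@H](CC#N)[C@H]1C#N`, each hold a ring of five atoms.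

The forecaster reasoned that both groups join C9 through a single saturated carbon, so that any difference should come from electronics. The forecaster judged the dipole to be the electron-rich partner, so that the barrier should respond mainly to how electrophilic the alkene is. The forecaster expected a methyl group to make the alkene a slightly poorer acceptor. It reasoned that the inductive pull of the cyano group would lower the alkene orbital energies and polarize the double bond. The forecaster expected the intervening methylene to attenuate that pull. The forecaster pictured an attractive dipolar contact of the cyano group with the ylide as a further small help. The forecaster concluded that the cyanomethyl member should have the lower barrier, and it guessed the size of the gap.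

Unless something else is named, an energy here is an electronic energy at ωB97M-V/def2-TZVP on geometries from B3LYP-D3(BJ)/def2-SVP in the gas phase, and a barrier is counted from the separated molecules. On the direction of the effect, the blind forecast that the cyanomethyl member would have the lower barrier holds: the barrier in electronic energy above the separated molecules at ωB97M-V/def2-TZVP//B3LYP-D3(BJ)/def2-SVP in the gas phase for the methyl member, 3.1 kcal/mol, is higher than that for the cyanomethyl member, 0.0 kcal/mol. The size of the effect: the blind forecast of 1.5 kcal/mol for the gap by which the cyanomethyl member would lie below the other, both barriers taken in electronic energy above the separated molecules at ωB97M-V/def2-TZVP//B3LYP-D3(BJ)/def2-SVP in the gas phase, came out 1.6 kcal/mol too small, which counts as a hit. Going from the methyl group to the cyanomethyl group on C9, the barrier in electronic energy above the separated molecules at ωB97M-V/def2-TZVP//B3LYP-D3(BJ)/def2-SVP in the gas phase of the cyanomethyl member lies 3.1 kcal/mol below that of the methyl member.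

The place to look now is the pair of new bonds, C5-C9 at the carbon that carries the changed group and C8-C7 at its neighbour. The bond orders are of Wiberg's kind, in the IAO basis, at B3LYP-D3(BJ)/def2-SVP. On these two bonds, the two members are about the same in the mean share of their change in bond order that the two forming bonds have made, the share of its change in bond order that C5-C9 has made, the share of its change in bond order that C8-C7 has made and the synchronicity, all at the transition state. Along the path, the transition state is early in both members. Beyond the saddle point lies the ring product, and the reaction energy in electronic energy between the separate, relaxed molecules of the two sides at ωB97M-V/def2-TZVP//B3LYP-D3(BJ)/def2-SVP in the gas phase for the cyanomethyl member, -65.7 kcal/mol, is lower than that for the methyl member, -63.6 kcal/mol. For the energies at the geometry's own method, the barrier in electronic energy above the separated molecules at B3LYP-D3(BJ)/def2-SVP in the gas phase for the methyl member, -0.3 kcal/mol, is higher than that for the cyanomethyl member, -4.3 kcal/mol.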